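The bonds to be made and changed in `C/[N+:8]([CH2-:1])=[CH:6]/C#N.CC(=O)[C:9](C)=[CH2:3]>>CC(=O)[C@:9]1(C)[CH2:1][N:8](C)[C@@H:6](C#N)[CH2:3]1` are C6-C3 and C1-C9, which form, and C3-C9, which drops to a single bond. The step drawn here, read from left to right, is a 1,3-dipolar cycloaddition of an azomethine ylide to an alkene. No pair of atoms comes apart in this step: every connection of the two starting molecules remains in the product. The ylide `C/[N+:8]([CH2-:1])=[CH:6]/C#N` supplies three atoms in a row, C1, N8 and C6. C1 is a methylene end with a negative formal charge and two hydrogens. N8 carries the positive formal charge, a methyl group, a single bond to C1 and a double bond to C6. C6 bears one hydrogen and a cyano group. The alkene `CC(=O)[C:9](C)=[CH2:3]` supplies two atoms, C3 and C9, joined by a double bond. C3 is an unsubstituted methylene end. C9 bears a methyl group and an acetyl group, whose carbonyl carbon is attached directly to it. The labels fix the pairing: C6, the carbon with the cyano group, is joined to C3, the methylene end of the alkene, while C1, the methylene end of the ylide, is joined to C9, the carbon with the methyl and acetyl groups. The product `CC(=O)[C@@:9]1(C)[CH2:3][C@H:6](C#N)[N:8](C)[CH2:1]1` is a pyrrolidine, a five-membered ring of four carbons and one nitrogen, and it carries no formal charges. Going round that ring from the nitrogen, the atoms stand in the sequence N8, C6, C3, C9, C1, and C1 is bonded back to N8. N8 ends as an amine nitrogen with three single bonds, to C1, to C6 and to its methyl group. C1-N8 is drawn as a single bond on both sides of the arrow. C6 keeps its cyano group and its hydrogen and now stands between N8 and C3. C9 becomes a quaternary carbon bonded to C1, C3, a methyl group and the acetyl group. C1 and C3 are ring methylene groups in the product, and C9 and C6 are its two stereocentres, each with the configuration drawn. The acetyl and cyano groups stand outside the ring. The transition state has the endo shape, with the acetyl group's carbonyl s-cis to the reacting C3-C9 double bond. How far along the path from ylide and alkene to the ring does the saddle point of this step lie, and where does it stand among the steps of its class? Counted from the complex of the two partners, the energies are electronic, at B3LYP-D3(BJ)/def2-SVP in the gas phase; how far a bond has come is measured by the share made of its change in Wiberg bond order from end to end of the path. 3.7 kcal/mol up to the saddle point, -40.0 kcal/mol from end to end of the path. At the saddle point C6-C3 measures 2.28 Å (bond order 0.33) and C1-C9 measures 2.52 Å (bond order 0.20). The 258 steps of its class, computed alike, have a median of 27% for how far the two forming bonds have come at the saddle point, and eight of ten lie between 20% and 30%; here it is 25% on the mean: this step lies inside that span. Cut in two at their median reaction energy, -43.0 kcal/mol, these steps stand so: the more downhill half has its saddle points at a median of 26%, the other half at 27%: within a point of each other: in this class the two halves do not part; this step is of the less downhill half. Beside two other classes computed alike, from the most downhill on, each with its median reaction energy and the median of how far the bonds have come at its saddle points: this step's own class, 258 steps: -43.0 kcal/mol, 27%; 2,117 steps of the kind a Claisen-type [3,3]-sigmatropic rearrangement of an allyl vinyl or allyl aryl ether, sulfide or amine: -16.3 kcal/mol, 44%; 408 steps of the kind a cheletropic loss of sulfur dioxide from a 3-sulfolene to a diene: +1.1 kcal/mol, 54%. A next step of this step's class has 7 points to allow for around the class's median: eight of ten or more of its steps keep within that. For steps of this kind the more reliable ωB97M-V/def2-TZVP puts the reaction energy about 9 kcal/mol lower than B3LYP-D3(BJ)/def2-SVP does, which would make it about -49 kcal/mol for this step. At ωB97M-V/def2-TZVP the median reaction energy for this step's class would be about -52 kcal/mol in place of -43.0 kcal/mol. At ωB97M-V/def2-TZVP the median reaction energy for the cheletropic loss of sulfur dioxide from a 3-sulfolene to a diene would be about +14 kcal/mol in place of +1.1 kcal/mol.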